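Which bonds have to be made and broken in `CC/[N:1]=[C:4](\C)[CH-:6][N+:5]#[C:2]c1cccc(C#N)c1>>CC[n:1]1[c:4](C)[cH:6][n:5][c:2]1-c1cccc(C#N)c1`?

As drawn, from left to right, this step is a ring closure of a C-imidoyl nitrile ylide to an imidazole.

C2-N1 is the one new bond, and no bond is drawn as broken. The reactant holds the open chain N1, C4, C6, N5, C2, and this bond joins its two ends, so a ring of five atoms closes.

What sits at the atoms of the chain? N1 bears an ethyl group and is double-bonded to C4, which bears a methyl group. C6 bears one hydrogen and the formal negative charge. N5 bears the formal positive charge and is triple-bonded to C2. C2 bears a phenyl ring with a cyano group in the meta position. C2 and N1 each have two neighbours in the reactant and three in the product.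

What does the product look like? It is an imidazole with no formal charge, and in its ring C2 stands between N1 and N5.

Which drawn bonds of the chain change? C4-N1 drops to a single bond. C6-C4 rises to a double bond. C2-N5 is a triple bond in the reactant and a double bond when the product ring is written with alternating bonds.

Each barrier stands above the reactant at its lowest located minimum; the level is B3LYP-D3(BJ)/def2-SVP throughout, and the kind of energy is electronic; no structure was relaxed in a solvent model: each such model acts on the gas-phase geometries as they are.

From the gas phase to a conductor-like polarizable continuum model of toluene this step's barrier goes from 1.7 kcal/mol to 2.0 kcal/mol: the change of medium shifts the barrier by +0.3 kcal/mol.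

Looking at all 77 counted steps of this class, the barrier shifts by a median of +0.5 kcal/mol, in eight of ten steps by +0.2 kcal/mol to +0.7 kcal/mol; this step, itself not counted, lies within that span.

Where a further step of this class comes in, its barrier in the gas phase plus 0.5 kcal/mol stands for the one in the conductor-like model of toluene, in most cases within 0.3 kcal/mol, the span's greatest distance from the median; that margin is on the change of medium alone; with 0.3 kcal/mol of margin on 0.5 kcal/mol, eight cases of ten share the sign of the shift, while its size runs from +0.2 kcal/mol to +0.7 kcal/mol: which way is settled, how far is not.

Worked through for this step, 1.7 kcal/mol plus 0.5 kcal/mol equals 2.2 kcal/mol; in the conductor-like model of toluene the calculation finds 2.0 kcal/mol, and that leaves 0.2 kcal/mol, inside the margin; without the 0.5 kcal/mol of the rule the gap is 0.3 kcal/mol.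

How often such an estimate holds was counted on some computed cases of the class; for further cases it may hold less often.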